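A: The forecaster's first thought on seeing `C/[C:5](=[CH:3]/O)[C:9](=O)[C:4](C)(C)C` next to `CC(=C=O)[C@@H](O)C(C)(C)C` was of a tert-butyl group that would wander along a three-carbon frame.

B: Let us read the structures before we go on. What is joined to what?

A: C4 is the quaternary carbon of the tert-butyl group and is bonded to the carbonyl carbon C9. C9 is bonded to C5, which bears a methyl group, and C5 is doubly bonded to C3, the carbon with the hydroxyl group. In the product C4 stands on C3, and C9 is the middle atom of a ketene unit.

B: So C4-C3 forms and C4-C9 breaks. C9-C5 rises to a double bond and C5-C3 drops to a single bond, as drawn. The reacting atoms are C4, C9, C5 and C3, a ring of four atoms at the transition state.

A: Yes. The forecaster pictured C4 bridging the two ends, partly bonded to both C9 and C3. It reasoned that such a shift of an alkyl group would be geometrically awkward, and that the hydroxyl group on C3 would not help the carbon that must accept the group. It thought that the weak bonds of a tertiary carbon should take something off the cost.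

B: And the energy balance?

A: The forecaster argued that the product would give up the conjugation between enol and carbonyl group, so that the reaction should run uphill. From that it inferred that the transition state should lie late and should look like the ketene. The forming bond was expected to be already short there, and the breaking bond was expected to be stretched and the longer of the two.

B: Good. Now to the optimised saddle point. What happens on the way to it?

A: Along the path the bonds change in one stage. The saddle point carries a single imaginary frequency of 628i cm-1.

B: Where does the forming bond stand there?

A: The geometry has C4-C3 at 2.47 Å at the transition state, against C4-C3 at 1.56 Å at the product end of the path. The blind forecast of 2.05 Å for C4-C3 at the transition state is 0.42 Å shorter than the calculated value.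

B: And the bond that C4 gives up?

A: It starts with C4-C9 at 1.55 Å at the reactant end of the path, and the saddle point shows C4-C9 at 2.18 Å at the transition state. For this distance, the forecast of 2.20 Å for C4-C9 is 0.02 Å longer than the calculated value and counts as a hit. But the guess that the breaking bond would be the longer of the two at the transition state does not hold.

B: Lengths are one measure. How far has the bonding changed?

A: A word on terms: by bond order is meant the Wiberg bond order in the IAO basis, by charge the IAO charge, at B3LYP-D3(BJ)/def2-SVP. The analysis finds a C4-C3 bond order of 0.26 at the transition state and a C4-C9 bond order of 0.40. Along the frame there is a C9-C5 bond order of 1.45 and a C5-C3 bond order of 1.16.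

B: As progress?

A: C4-C3 has covered 28% of the way to its product bond order, and C4-C9 has covered 57% of the way to its product bond order. On average the two forming and breaking bonds stand at 42% of their change in bond order. On the place of the saddle point along the path, the blind forecast that the transition state would be late does not hold: this is a central transition state.

B: Do the charges move?

A: On the accepting carbon the calculation finds C3 with a charge of 0.09 e at the reactant end of the path and C3 with a charge of 0.22 e at the transition state. The migrating carbon is C4 with a charge of 0.01 e at the reactant end of the path and C4 with a charge of -0.05 e at the transition state.

B: Then the energies. What is the convention?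

A: Barriers are counted from the minimum at the reactant end of the path; unless something else is named they are given in electronic energy, in the gas phase, at ωB97M-V/def2-TZVP//B3LYP-D3(BJ)/def2-SVP. The two ends of the path are separated by a reaction energy of 3.0 kcal/mol in electronic energy between the minima at the two ends of the path at ωB97M-V/def2-TZVP//B3LYP-D3(BJ)/def2-SVP in the gas phase.

B: How high is the climb?

A: The shift faces an 84.3 kcal/mol barrier in electronic energy above the minimum at the reactant end of the path at ωB97M-V/def2-TZVP//B3LYP-D3(BJ)/def2-SVP in the gas phase. As to that height, the blind forecast of 52.0 kcal/mol for the barrier in electronic energy above the minimum at the reactant end of the path at ωB97M-V/def2-TZVP//B3LYP-D3(BJ)/def2-SVP in the gas phase lies 32.3 kcal/mol under the calculated value.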